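`C[C:2](C)=[O+:3][CH2:8][C@H:7](C(F)(F)F)[CH:9]=[CH2:5]`

C2 carries two methyl groups and is double-bonded to the positively charged O3. O3 is bonded to the methylene carbon C8, and C8 is bonded to C7, which bears the trifluoromethyl group and the vinyl group made up of C9 and C5. The step as drawn is `C[C:2](C)=[O+:3][CH2:8][C@H:7](C(F)(F)F)[CH:9]=[CH2:5]>>C[C:2](C)([CH2:5]/[CH:9]=[CH:7]/C(F)(F)F)[O+:3]=[CH2:8]`. As drawn, from left to right, this step is a gas-phase 2-oxonia-Cope rearrangement of an isolated homoallyl oxocarbenium ion. C2-C5 forms and C8-C7 breaks. O3-C8 rises to a double bond, C7-C9 rises to a double bond, C2-O3 drops to a single bond and C9-C5 drops to a single bond. The product has a methylene end on the cationic oxygen and a trans alkene carrying the trifluoromethyl group. At the transition state the reacting atoms form a ring of six atoms in a boat shape.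

The forecaster reasoned that moving the charge from the carbon with two methyl groups to a methylene end should be costly. It thought that the trifluoromethyl group should destabilise the charge in the reactant, and that the more substituted trans alkene of the product should pay back part of the cost. The forecaster concluded that the step should be uphill. The forecaster expected the positive charge to speed the step. It reasoned that the boat shape and the trifluoromethyl group on C7 should raise the barrier, because partial positive character on C7 should be disfavoured as C8-C7 lengthens.

To put numbers on the climb, the level is ωB97M-V/def2-TZVP//B3LYP-D3(BJ)/def2-SVP in the gas phase and the energies are given in electronic energy, unless something else is named; a barrier is counted from the reactant at its lowest located minimum. The calculation finds a barrier in electronic energy above the reactant at its lowest located minimum at ωB97M-V/def2-TZVP//B3LYP-D3(BJ)/def2-SVP in the gas phase that comes to 28.3 kcal/mol. The blind forecast of 20.0 kcal/mol for the barrier in electronic energy above the reactant at its lowest located minimum at ωB97M-V/def2-TZVP//B3LYP-D3(BJ)/def2-SVP in the gas phase came out 8.3 kcal/mol too low.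

Zero-point energy gives a barrier in electronic energy with zero-point energy above the reactant at its lowest located minimum at ωB97M-V/def2-TZVP//B3LYP-D3(BJ)/def2-SVP in the gas phase that comes to 28.6 kcal/mol. Enthalpy comes with a barrier in enthalpy above the reactant at its lowest located minimum at ωB97M-V/def2-TZVP//B3LYP-D3(BJ)/def2-SVP in the gas phase that comes to 27.5 kcal/mol. The free energy carries a barrier in free energy (harmonic, 1 atm) above the reactant at its lowest located minimum at ωB97M-V/def2-TZVP//B3LYP-D3(BJ)/def2-SVP in the gas phase that comes to 30.5 kcal/mol. Treating the low modes after Grimme yields a barrier in free energy (low modes after Grimme, 1 atm) above the reactant at its lowest located minimum at ωB97M-V/def2-TZVP//B3LYP-D3(BJ)/def2-SVP in the gas phase that comes to 30.0 kcal/mol. The standard state of a free energy names the reference concentration or pressure at which each dissolved or gaseous species is taken to stand. The molar standard state brings a barrier in free energy (harmonic, 1 M) above the reactant at its lowest located minimum at ωB97M-V/def2-TZVP//B3LYP-D3(BJ)/def2-SVP in the gas phase that comes to 30.5 kcal/mol. With the Grimme treatment it brings a barrier in free energy (low modes after Grimme, 1 M) above the reactant at its lowest located minimum at ωB97M-V/def2-TZVP//B3LYP-D3(BJ)/def2-SVP in the gas phase that comes to 30.0 kcal/mol. On the geometry's own level, going from electronic energy to free energy (harmonic, 1 atm) at B3LYP-D3(BJ)/def2-SVP in the gas phase raises the barrier, counted from the reactant at its lowest located minimum, by 2.2 kcal/mol.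

Turning to the level of theory, with the saddle point and the minima on both sides kept as optimised at B3LYP-D3(BJ)/def2-SVP, the barrier in electronic energy above the reactant at its lowest located minimum in the gas phase comes to 28.1 kcal/mol at B3LYP-D3(BJ)/def2-SVP, 25.4 kcal/mol at PBE0-D3(BJ)/def2-SVP, 24.4 kcal/mol at PBE0-D3(BJ)/def2-TZVP and 28.3 kcal/mol at ωB97M-V/def2-TZVP. Set against the geometry's own level, in electronic energy in the gas phase, the change from B3LYP-D3(BJ)/def2-SVP to PBE0-D3(BJ)/def2-SVP//B3LYP-D3(BJ)/def2-SVP lowers the barrier, counted from the reactant at its lowest located minimum, by 2.7 kcal/mol. Likewise, in electronic energy in the gas phase, the change from B3LYP-D3(BJ)/def2-SVP to PBE0-D3(BJ)/def2-TZVP//B3LYP-D3(BJ)/def2-SVP lowers the barrier, counted from the reactant at its lowest located minimum, by 3.7 kcal/mol.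

The continuum models enter last. For toluene, going from the gas phase to a conductor-like polarizable continuum model of toluene at B3LYP-D3(BJ)/def2-SVP, in electronic energy, lowers the barrier, counted from the reactant at its lowest located minimum, by 1.2 kcal/mol. The second toluene model follows: going from the gas phase to the SMD (solvation model based on density) continuum model of toluene at B3LYP-D3(BJ)/def2-SVP, in electronic energy, lowers the barrier, counted from the reactant at its lowest located minimum, by 1.8 kcal/mol. For acetonitrile, going from the gas phase to a conductor-like polarizable continuum model of acetonitrile at B3LYP-D3(BJ)/def2-SVP, in electronic energy, lowers the barrier, counted from the reactant at its lowest located minimum, by 2.1 kcal/mol. The second acetonitrile model follows as well: going from the gas phase to the SMD (solvation model based on density) continuum model of acetonitrile at B3LYP-D3(BJ)/def2-SVP, in electronic energy, lowers the barrier, counted from the reactant at its lowest located minimum, by 3.4 kcal/mol.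

The path closes with a 17.1 kcal/mol reaction energy in electronic energy between the minima at the two ends of the path at ωB97M-V/def2-TZVP//B3LYP-D3(BJ)/def2-SVP in the gas phase. Its ends also show a 16.6 kcal/mol reaction energy in electronic energy between the minima at the two ends of the path at B3LYP-D3(BJ)/def2-SVP in the gas phase. The two sides have a 20.5 kcal/mol reaction energy in electronic energy between the separate, relaxed molecules of the two sides at ωB97M-V/def2-TZVP//B3LYP-D3(BJ)/def2-SVP in the gas phase. The blind forecast of 8.0 kcal/mol for the reaction energy in electronic energy between the separate, relaxed molecules of the two sides at ωB97M-V/def2-TZVP//B3LYP-D3(BJ)/def2-SVP in the gas phase came out 12.5 kcal/mol too low.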